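`[Pd+:2](<-[OH:6][B-:3]([c:4]1sccc1)(O)O)(<-[P:5](c1ccccc1)(c1ccccc1)c1ccccc1)[c:1]1c(nc(n(c1)-c1ccccc1-c1ccccc1)=O)N`

The pyrimidinone ring sits on Pd2 through C1, and the thiophene ring sits on B3 through C4. The step is this one: `[Pd+:2](<-[OH:6][B-:3]([c:4]1sccc1)(O)O)(<-[P:5](c1ccccc1)(c1ccccc1)c1ccccc1)[c:1]1c(nc(n(c1)-c1ccccc1-c1ccccc1)=O)N>>[Pd:2](<-[P:5](c1ccccc1)(c1ccccc1)c1ccccc1)(<-[OH:6][B:3](O)O)([c:1]1c(nc(=O)n(-c2ccccc2-c2ccccc2)c1)N)[c:4]1sccc1`. As drawn, the step is a transmetalation from a bound boronate. Pd2 also holds O6 of the boronate, which links the metal to boron. The phosphine is triphenylphosphine, bound through P5. B3 carries C4, O6 and two further hydroxyl groups, and the biphenyl group lies on a ring nitrogen of the pyrimidinone, away from the metal. This is a single step of the cycle, from a complex treated as already formed. Pd2-C4 forms and C4-B3 breaks. A neural network potential named OrbMol v2 produced both geometries and energies.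

Working from the drawing alone, the forecaster saw a cationic palladium centre and an anionic boronate held together through O6 as an internal ion pair. C4 seemed to lean onto Pd2 already, opposite the phosphine, which left the ring of Pd2, O6, B3 and C4 little to do beyond passing electron density from the C4-B3 bond to the metal. The electron-rich thienyl group was thought to stabilise the ipso carbon as it took on metal character, which pointed to a low barrier, while the strain of that ring and the strong hold of the phosphine on the site opposite it kept the barrier from vanishing. The forecaster judged the product clearly downhill, as charge separation collapsed in the gas phase, a strong bond formed between palladium and carbon, and boron became a neutral trigonal acid. The weak dative contact through O6 and the two carbon ligands lying side by side at the metal were counted as costs against that release. The saddle point was placed fairly early to middling, with the new bond already near its final form and the old one stretched only in part.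

The potential was trained to match ωB97M-V in def2-TZVPD. Distances and angles now describe the path in turn, beginning with the bonds that change. C4 already touches Pd2 at the start, though the drawing shows no bond between the two. Pd2-C4 is 2.13 Å at the top, against 2.32 Å at the outset and 2.03 Å at the finish. At the outset C4-B3 is 1.66 Å, at the top 1.97 Å. The frame around the metal comes next. Around Pd2, C4 faces P5 and O6 faces C1 at the top. The angle P5-Pd2-C4 is 176° at the top and 177° at the finish. At the top the angle C4-Pd2-O6 comes to 78°; it is 69° at the outset and 86° at the finish. The oxygens then tell how boron changes as its carbon leaves. B3-O6 runs from 1.54 Å through 1.47 Å at the top to 1.40 Å. At the top the total of the angles between the oxygens at B3 comes to 342°; it is 331° at the outset and 360° at the finish. The pyrimidinone ring gives the last distance. Pd2-C1 passes from 2.00 Å at the outset to 1.99 Å at the top and to 2.00 Å at the finish. At the finish both carbon groups sit on Pd2, and B3 holds its oxygens alone.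

The energies follow from the same path. Numbers mean gas-phase electronic energy, measured from the first minimum. The step passes over a barrier of 7.6 kcal/mol. The path started from a single initial conformer. On the barrier the forecaster offered 11.0 kcal/mol, which is 3.4 kcal/mol too high. The path also carries 12.9 kcal/mol for the reverse step. Counted from the start, the final form is 5.3 kcal/mol lower. The guess of -17.0 kcal/mol for the end minus the start was 11.7 kcal/mol too low. The forecast for the top is judged by its two bonds. For the forming bond at the transition state the guess stood at 2.22 Å, 0.09 Å too long. For the breaking bond at the saddle point the guess was 1.85 Å, 0.12 Å too short.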